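`C[C@:7]1([CH:4]=O)[CH:9]=[CH:5][CH:6]=[C:8]1c1ccncc1>>C[C:7]1=[C:8](c2ccncc2)[CH:6]=[CH:5][C@@H:9]1[CH:4]=O`

`C[C@@:7]1([CH:4]=O)[CH:9]=[CH:5][CH:6]=[C:8]1Cl>>C[C:7]1=[C:8](Cl)[CH:6]=[CH:5][C@H:9]1[CH:4]=O`

As drawn, from left to right, either reaction is a [1,5]-sigmatropic shift of an acyl group around a cyclopentadiene ring.

The two structures differ at a single position: C8 carries a 4-pyridyl group in the 4-pyridyl member and a chlorine atom in the chloro member. In the 4-pyridyl member, a pyridine ring is joined to C8 through the carbon opposite its nitrogen. Each reactant is a cyclopentadiene whose five ring carbons run C7, C9, C5, C6, C8 and back to C7. C7 is the saturated ring carbon; it bears a methyl group and the formyl group, whose carbon is C4. The ring double bonds are C9-C5 and C6-C8. In both reactions the formyl group passes from C7 to the neighbouring ring carbon C9: the C4-C7 bond breaks and the C4-C9 bond forms. In the same step C7-C8 and C5-C6 each rise to a double bond, while C9-C5 and C6-C8 each drop to a single bond. The group that differs sits next to C7, an atom whose bond to C4 breaks, and two bonds from C9. Each product is again a cyclopentadiene, with C9 now the saturated ring carbon, bearing a hydrogen and the formyl group; C7 keeps its methyl group, and C8 keeps its 4-pyridyl group or chlorine atom.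

Two barriers that lie 1.0 kcal/mol or less apart count as too close to call; either member's barrier starts from the reactant at its lowest located minimum; one set of geometries, from B3LYP-D3(BJ)/def2-SVP, serves both levels; the kind of energy and the medium stay the same throughout: electronic energy, in the gas phase.

The barriers at B3LYP-D3(BJ)/def2-SVP are 15.2 kcal/mol for the 4-pyridyl member and 14.0 kcal/mol for the chloro member; the chloro member's is the lower by 1.2 kcal/mol.

The 4-pyridyl member comes to a barrier of 14.9 kcal/mol at B3LYP-D3(BJ)/def2-TZVP, the chloro member to one of 13.8 kcal/mol; the gap is 1.1 kcal/mol, and the lower barrier is the chloro member's.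

The 4-pyridyl member's barrier moves by -0.3 kcal/mol from B3LYP-D3(BJ)/def2-SVP to B3LYP-D3(BJ)/def2-TZVP, the chloro member's by -0.2 kcal/mol; the chloro member's barrier less the 4-pyridyl member's makes a gap of -1.2 kcal/mol before the change and of -1.1 kcal/mol after, a move of 0.1 kcal/mol.

Over 119 counted pairs, made of 98 reactions of this class, the sizes of the moves have these medians: 0.4 kcal/mol for a barrier, 0.2 kcal/mol for a gap; for eight of ten gaps the move is 0.4 kcal/mol or less; taken over the 33 pairs whose gap is called at B3LYP-D3(BJ)/def2-SVP: the same order at B3LYP-D3(BJ)/def2-TZVP in 30, the other order in none, too close to call in 3; this pair is one of those counted.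

Turning to a further pair of the class, the gap at B3LYP-D3(BJ)/def2-SVP stands for the gap at B3LYP-D3(BJ)/def2-TZVP, give or take 0.4 kcal/mol in eight cases of ten; the barriers themselves move at least twice as far: 0.4 kcal/mol in the median against 0.2 kcal/mol; the 0.4 kcal/mol comes from the spread of the gaps' moves and says nothing of the error of either level.

For this pair the gap's move is 0.1 kcal/mol: within the 0.4 kcal/mol that covers eight cases of ten; the order of the two holds, with the chloro member the lower at B3LYP-D3(BJ)/def2-SVP as at B3LYP-D3(BJ)/def2-TZVP.

How often such an estimate holds was counted on some computed cases of the class; for further cases it may hold less often.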